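`[F:4][C:1][F:7].CC(C)(c1cccc([N+](=O)[O-])c1)[C:5]#[CH:8]`

Notes for later, the carbene step. F4 and F7 sit on C1, and those two fluorines are the only atoms bonded to C1 on the left. C5 and C8 are joined by a triple bond. C8 carries one hydrogen. C5 carries a carbon that bears two methyl groups and a benzene ring, and that ring has a nitro group meta to the point of attachment. The reaction as drawn: `[F:4][C:1][F:7].CC(C)(c1cccc([N+](=O)[O-])c1)[C:5]#[CH:8]>>CC(C)(c1cccc([N+](=O)[O-])c1)[C:5]1=[CH:8][C@@:1]1([F:4])[F:7]`. The step drawn here, read from left to right, is an addition of a singlet carbene to an alkyne (a cyclopropene forms).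

Left side, two separate molecules. The carbene is `[F:4][C:1][F:7]`, difluorocarbene: one carbon with two bonds, both to fluorine. The alkyne is `[CH:8]#[C:5]C(C)(C)c1cccc([N+](=O)[O-])c1`, a terminal one, with C8 as its end carbon. Right side, one molecule: `CC(C)([C:5]1=[CH:8][C:1]1([F:4])[F:7])c1cccc([N+](=O)[O-])c1`. Its three-membered ring is made of C1, C5 and C8. Two bonds are new on the product side, C1-C8 and C1-C5, and each joins the carbene carbon to one alkyne carbon. As drawn, no bond is gone. C8-C5 is drawn triple on the left and double on the right, and it is the ring's one double bond. C1 has four single bonds on the right: to F4, F7, C5 and C8. On that side C5 is the ring carbon with the substituent, and C8 is the ring carbon with the hydrogen.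

Both levels are run on one set of geometries, from B3LYP-D3(BJ)/def2-SVP; reaction energies are differences between the separate, relaxed molecules of the two sides; all energies are electronic energies in the gas phase. This step's reaction energy is -58.6 kcal/mol at B3LYP-D3(BJ)/def2-SVP and -50.0 kcal/mol at B3LYP-D3(BJ)/def2-TZVP; that is a shift of +8.6 kcal/mol. Among the 239 steps counted for this class, the same change of level shifts the reaction energy by +8.1 kcal/mol in the median, by +6.8 kcal/mol to +9.2 kcal/mol in eight of ten; this step is among those counted and lies inside that span. For a further step of this class, add 8.1 kcal/mol to the value at B3LYP-D3(BJ)/def2-SVP, and the result estimates that step's reaction energy at B3LYP-D3(BJ)/def2-TZVP, with a margin of 1.3 kcal/mol, as far as that span reaches from the median; that margin is on the change of level alone. Worked on this step, -58.6 kcal/mol plus 8.1 kcal/mol makes -50.5 kcal/mol; the value computed at B3LYP-D3(BJ)/def2-TZVP is -50.0 kcal/mol; the difference, 0.5 kcal/mol, is inside the margin.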